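In `C(F)(F)(c1ccc(Oc2ccc(NC(c3sc4c([c:6]3[O-:3])n[nH]c4)=O)cc2)cc1)F.C[CH2:7][Br:4]>>c1c(C(F)(F)F)ccc(c1)Oc1ccc(NC(=O)c2sc3c[nH]nc3[c:6]2[O:3][CH2:7]C)cc1.[Br-:4]` the bond O3-C7 forms and the bond C7-Br4 breaks. The change drawn is a substitution of halide by an aryloxide. Read the two sides as drawn. In the substrate O3 is bonded to the ring carbon C6 and bears the formal negative charge, and in the bromoethane C7 is the methylene carbon that holds Br4. In the products O3 is bonded to C7, and Br4 stands alone as bromide with the negative charge.

What has to be known before this step can be given a height? A careful reader asks two things of any barrier: which kind of energy is meant, and what zero is it counted from? Each answer gives the one saddle point another number, and each number is correct.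

One frame has to be fixed before any figure: the measure is gas-phase electronic energy, from the isolated molecules, where nothing else is named. The source of the geometries and energies is a neural network potential, OrbMol v2. Within that frame the saddle point stands at a barrier of 10.5 kcal/mol, in electronic energy, above the separated molecules. The path was followed from a single starting conformer.

Electronic energy holds no vibrations. What becomes of the figure once they enter? The treatment of low modes after Grimme gives each vibration an entropy between that of a harmonic oscillator and that of a free rotor, the softer the vibration the closer to the rotor, while zero-point energy and enthalpy stay harmonic. In free energy (Grimme's treatment of low modes, 1 atm and 298 K), the barrier from the isolated molecules is 13.1 kcal/mol higher than in electronic energy. On that footing the saddle point stands at a barrier of 23.6 kcal/mol, in free energy, above the separated molecules.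

Now the zero. Two partners offer two candidates: the molecules apart, or the two held to each other as one bound unit. How far apart do these two zeros lie? The electronic barrier is 10.1 kcal/mol higher from the complex of the two partners than from the separate molecules. The bound unit as zero yields a barrier of 20.6 kcal/mol, in electronic energy, above the partners' complex. Beside it stands a barrier of 21.9 kcal/mol, in free energy, above the complex of the two partners. The potential was built to copy ωB97M-V in def2-TZVPD.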